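`[CH2:2]=[S+:5][O-:4].CO[CH:6]=[CH2:9]>>CO[C@H:6]1[CH2:2][S:5][O:4][CH2:9]1`

`[CH2:2]=[S+:5][O-:4].COC(=O)[CH:6]=[CH2:9]>>COC(=O)[C@H:6]1[CH2:2][S:5][O:4][CH2:9]1`

As drawn, from left to right, either reaction is a 1,3-dipolar cycloaddition of a sulfine (a thiocarbonyl oxide) to an alkene.

The methoxy member and the methoxycarbonyl member start from the same sulfine: a methylene carbon, C2, double-bonded to sulfur, S5, which bears a formal plus charge and a single bond to oxygen, O4, which bears the formal minus charge. The other partner in each member is an alkene with one group on it: C6 carries that group, and C9 is a bare methylene end. In both reactions, C2-C6 forms and O4-C9 forms. No bond breaks as drawn: C2-S5 drops to a single bond and C6-C9 drops to a single bond. The one group that changes sits directly on C6, an atom that takes on a new bond. In the methoxy member it is a methoxy group, attached through its oxygen; in the methoxycarbonyl member it is a methyl ester, attached through its carbonyl carbon. Each product is a neutral, saturated five-membered ring that runs C6, C2, S5, O4, C9, with the group on C6.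

Both members' barriers are counted from the separated molecules; both kinds of energy are computed on one set of geometries, optimised at B3LYP-D3(BJ)/def2-SVP, with the harmonic frequencies from there; the barriers are given at B3LYP-D3(BJ)/def2-SVP, in the gas phase, all of them; a gap is called only where it is larger than 1.0 kcal/mol; the free energies are for 298.15 K, each molecule taken as an ideal gas at 1 atm; two freely moving molecules have become one body at the saddle point, which trades translation and rotation for vibration, and the free energy counts this trade where the electronic energy does not.

In electronic energy the calculation gives 15.8 kcal/mol for the methoxy member and 7.6 kcal/mol for the methoxycarbonyl member; the methoxycarbonyl member's is the lower by 8.2 kcal/mol.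

In free energy one finds a barrier of 29.6 kcal/mol for the methoxy member and of 21.7 kcal/mol for the methoxycarbonyl member: the methoxycarbonyl member has the lower barrier, by 7.9 kcal/mol.

The change from electronic energy to free energy moves the methoxy member's barrier by +13.8 kcal/mol and the methoxycarbonyl member's by +14.1 kcal/mol; with its sign, as the methoxycarbonyl member's barrier less the methoxy member's, the gap reads -8.2 kcal/mol and then -7.9 kcal/mol: a move of 0.3 kcal/mol.

Across 436 counted pairs of 356 reactions in this class, by size, the median move is 14.8 kcal/mol for a barrier and 0.4 kcal/mol for a gap, and eight gaps of ten move by 0.8 kcal/mol or less; where the gap is called in electronic energy, in 297 pairs, the order holds in free energy in 245, turns in none and is too close to call in 52; this pair is among those counted.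

If a further pair of this class is in question, the gap in electronic energy carries over to free energy as it is, within 0.8 kcal/mol in eight cases of ten; a single barrier is another matter: its median move, 14.8 kcal/mol, is at least twice the gap's, 0.4 kcal/mol; the 0.8 kcal/mol comes from the spread of the gaps' moves and says nothing of the error of the harmonic treatment.

This pair's own move of the gap, 0.3 kcal/mol, lies within the 0.8 kcal/mol that covers eight cases of ten; the methoxycarbonyl member has the lower barrier in electronic energy and in free energy alike: the order holds.

How often such an estimate holds was counted on some computed cases of the class; for further cases it may hold less often.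

Oxidised sulfur needs a larger basis than def2-SVP. The electronic barriers are better taken from ωB97M-V/def2-TZVP, which on the same geometries gives 27.7 kcal/mol for the methoxy member and 18.4 kcal/mol for the methoxycarbonyl member.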